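Two new bonds have to be made in `Brc1ccc([C:7]([CH:2]=[C:10]=[O:6])=[O:5])cc1.C1C[C:4](=[O:3])C1>>Brc1ccc([C:7]2=[CH:2][C:10](=[O:6])[O:3][C:4]3(CCC3)[O:5]2)cc1`: O5-C4 forms and C10-O3 forms. No bond has to be broken outright, and the remaining changes are changes of order. O5-C7 drops to a single bond, C2-C10 drops to a single bond and C4-O3 drops to a single bond, while C7-C2 rises to a double bond.

The drawings of the partners show where these atoms stand. `[O:6]=[C:10]=[CH:2][C:7](=[O:5])c1ccc(Br)cc1` is a ketene that carries an aroyl group: C10 is the ketene carbon, double-bonded to O6 and to C2. C2 bears one hydrogen and links C10 to C7. C7 is a carbonyl carbon, with O5 on it and the bromophenyl group beside it. `[O:3]=[C:4]1CCC1` is cyclobutanone, with C4 as its carbonyl carbon and O3 as its oxygen, and C4 belongs to a four-membered ring with three methylene groups.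

The chain O5, C7, C2, C10 has two ends, and the carbonyl group of the ketone has two atoms. O5 is the end that bonds to C4, and C10 is the end that bonds to O3. The four atoms of the chain and the two atoms of the ketone close a six-membered ring in `[O:6]=[C:10]1[CH:2]=[C:7](c2ccc(Br)cc2)[O:5][C:4]2(CCC2)[O:3]1`, which runs C7, C2, C10, O3, C4, O5. In this product C4 has four neighbours: O3, O5 and two ring carbons. It is the spiro atom shared by the six-membered ring and the four-membered ring. C10 has O3 as its third neighbour and still carries O6 as a double-bonded oxygen. C2 keeps its hydrogen, and the bromophenyl group stays on C7. The product contains every atom of both partners.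

How high is the saddle point on the way to this product?

Each number in a solvent rests on single points at the gas-phase geometries, in electronic energy at B3LYP-D3(BJ)/def2-SVP, and is set against the gas phase; the barrier is counted from the complex of the two partners; up to 0.5 kcal/mol counts as about the same. For the saddle point of this step the calculation finds a barrier of 6.3 kcal/mol in the gas phase. The conductor-like model raises the barrier by 1.1 kcal/mol in acetonitrile and raises it by 0.6 kcal/mol in toluene. C4 stands in the four-membered ring in both the ketone and the product. SMD raises the barrier by 0.6 kcal/mol in acetonitrile and raises it by 0.2 kcal/mol in toluene: the second counts as about the same as in the gas phase. For each solvent the two continuum models, the conductor-like one and SMD, give barriers within 0.5 kcal/mol of each other. The bromine stands on the aryl ring opposite the carbon bonded to C7, as drawn on both sides of the arrow. The charges are IAO charges. The labelled atoms are, as drawn, O5, C7, C2, C10 and O6 of the ketene and C4 and O3 of the ketone; at them O5-C4 forms, C10-O3 forms, C7-C2 rises to a double bond, O5-C7 drops to a single bond, C2-C10 drops to a single bond and C4-O3 drops to a single bond. Signs aside, the labelled atoms bear about as much charge at the transition state as at the reactant end of the path. In every 100 steps computed alike whose labelled atoms bear about as much charge, signs aside, at the transition state, acetonitrile in the conductor-like model lowers the barrier in 47, raises it in 18 and leaves it about the same in 35: this step belongs to the 18 with the higher barrier; in SMD acetonitrile raises this step's barrier.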